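How far along its path does the saddle point of this step lie, and where does that stand among steps of its kind?

Start with the bonds in `O=[S@:1]1[O:4][CH2:2][CH:3]=[CH:8][C@H:5]1c1ccccn1>>O=[S:1]=[O:4].c1ccc(/[CH:5]=[CH:8]\[CH:3]=[CH2:2])nc1`: two have to break, C5-S1 and C2-O4, and the rest of the change lies in the orders of bonds that stay. On the left stands one six-membered ring, made of S1, O4, C2, C3, C8 and C5 in that order. S1 carries a further oxygen, drawn double to it and outside the ring. On the right stand two molecules: sulfur dioxide, whose oxygens are O4 and that outer oxygen, and an open chain running C2, C3, C8, C5 and ending in the pyridine ring.

As drawn, from left to right, this step is a retro-hetero-Diels-Alder loss of sulfur dioxide from a sultine to a diene.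

Now go round the ring from the sulfur. Break C5-S1 and C5 is free of the sulfur; C5-C8 rises to a double bond. Break C2-O4 and C2 is free of the oxygen; C3-C2 rises to a double bond. Between these two, C8-C3 drops to a single bond. At the other end of the ring, O4-S1 rises to a double bond, and this gives the sulfur its second double bond to oxygen. The chain keeps all four of its carbons, and the pyridine ring stays on C5 throughout.

What does each reacting atom bear? C5 carries one hydrogen and the pyridine ring, joined through the ring carbon next to the nitrogen, and it is the one substituted carbon of the four. C8 and C3 each carry one hydrogen. C2 is a plain methylene end with two hydrogens, bonded to the ring oxygen O4. S1 bears the outer oxygen, and S1 and C5 are both drawn as stereocentres. In the product, the double bond C5-C8 is drawn with the pyridine ring and the vinyl arm of C3 and C2 cis to each other.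

At the saddle point the reacting atoms form a ring of six atoms, and the calculation describes the shape as exo. The two breaking bonds are the ones to watch along the path: how far has each come at that point?

A bond's progress is the share made of its change in Wiberg bond order from end to end of the path; the energies, electronic, in the gas phase, at B3LYP-D3(BJ)/def2-SVP, count from the minimum at the reactant end of the path. The barrier comes to 16.8 kcal/mol, the reaction energy to +4.7 kcal/mol. At the saddle point C5-S1 measures 2.54 Å (bond order 0.29) and C2-O4 measures 1.90 Å (bond order 0.45). There the two breaking bonds have come 57% of their way on the mean; in its class, 276 steps computed alike, the median is 55% and eight of ten lie between 53% and 57%: this step lies at the upper edge of that span, within a point of its end. Halved at the median of their reaction energies, +7.3 kcal/mol, these steps show a median of 54% at the saddle points of the less uphill half and of 56% in the other half: in this class the bonds have come less far at the saddle points of the less uphill steps; this step is of the less uphill half. Its class beside two others computed alike, in the order of their median reaction energies; each gives that median and the median of how far the bonds have come at the saddle points: 105 steps of the kind a 1,3-dipolar cycloaddition of a carbonyl oxide to an alkene: -52.4 kcal/mol, 21%; 44 steps of the kind an uncatalysed four-centre hydrosilylation of carbon dioxide: -12.1 kcal/mol, 49%; this step's own class, 276 steps: +7.3 kcal/mol, 55%. In this step's class the bonds have come within 2 points of the class's median in eight of ten or more of the steps: so much to allow for on a next step of the class; less far the less uphill that next step is. On the same geometries the more reliable ωB97M-V/def2-TZVP gives this step a barrier of 25.8 kcal/mol.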